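Which bonds change in this step, and how high is its barrier?

The ring of atoms in which the bonds change belongs to the saddle point of `C[S@@:7](=O)[O:8][CH2:1][C:5](Oc1ccccc1)=[CH2:9]>>C[S:7](=O)([CH2:9][C:5](Oc1ccccc1)=[CH2:1])=[O:8]`: there the reacting atoms form a ring of five, S7, O8, C1, C5 and C9. As drawn, from left to right, this step is a [2,3] rearrangement of an allyl sulfinate to an allyl sulfone.

Let us begin with the reactant. S7 carries a methyl group and a doubly bonded oxygen atom, and it is drawn as a stereocentre. Its single bond to O8 links it to the allyl chain. O8 is attached to C1, a methylene carbon, and C1 is bonded to C5. C5 carries a phenoxy group through that group's oxygen atom and a double bond to C9, the terminal methylene carbon.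

Now the changes. The C1-O8 bond breaks, and a new C9-S7 bond forms at the other end of the allyl chain. O8-S7 rises to a double bond, C5-C1 rises to a double bond, and C9-C5 drops to a single bond. In the product, S7 bears two doubly bonded oxygen atoms, and C1 is the terminal methylene carbon.

In this class one molecule passes through the saddle point; level, geometries and harmonic frequencies: B3LYP-D3(BJ)/def2-SVP, gas phase; both barriers count from the reactant at its lowest located minimum. A barrier with zero-point energy is the electronic barrier plus the change in the energy that vibrations retain at absolute zero. For this step the calculation gives 38.1 kcal/mol in electronic energy and 36.9 kcal/mol with zero-point energy: its correction is -1.2 kcal/mol. 98 of this class's steps give a median correction of -1.2 kcal/mol; their middle four fifths span -1.5 kcal/mol to -0.9 kcal/mol; the step told here lies inside that range. With only the electronic barrier of a further step in hand: take off 1.2 kcal/mol, keep 0.3 kcal/mol as margin; at least four of five counted steps lay inside. Here: 36.9 kcal/mol with the median correction, 36.9 kcal/mol by the calculation: 0.0 kcal/mol apart, inside the margin.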